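In `Fc1ccc([C:4]#[N+:2][S-:5])cc1.C[C:8]#[C:9]Br>>C[c:8]1[c:4](-c2ccc(F)cc2)[n:2][s:5][c:9]1Br` two bonds have to be made, C4-C8 and S5-C9. C4-N2 and C8-C9, both drawn as triple bonds on the left, come down in bond order and stay in place as ring bonds on the right. C4 carries the fluorophenyl ring, N2 bears the formal positive charge and S5 the formal negative charge. In the second molecule, C8 carries the methyl group and C9 the bromine. The new bonds join these two chains of atoms end to end. The product has a five-membered ring of three carbons, one nitrogen and one sulfur.

The step drawn here, read from left to right, is a 1,3-dipolar cycloaddition of a nitrile sulfide to an alkyne.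

Between the two ends lies a saddle point. What number does "the barrier" of that saddle point name? How high does it stand in one stated setting, how far does it move when the same geometries are taken to other levels, and how far when a continuum surrounds the molecules?

Energies are given in electronic energy at ωB97M-V/def2-TZVP//B3LYP-D3(BJ)/def2-SVP in the gas phase, unless something else is named, and a barrier is counted from the separated molecules. The calculation finds a barrier of 14.6 kcal/mol in electronic energy above the separated molecules at ωB97M-V/def2-TZVP//B3LYP-D3(BJ)/def2-SVP in the gas phase.

Now the geometries stay fixed while the method for the energy changes. The barrier in electronic energy above the separated molecules in the gas phase, always with the saddle point and the minima on both sides as optimised at B3LYP-D3(BJ)/def2-SVP, comes to 11.0 kcal/mol at B3LYP-D3(BJ)/def2-SVP, 13.0 kcal/mol at B3LYP-D3(BJ)/def2-TZVP, 15.5 kcal/mol at M06-2X/6-31G(d), 15.1 kcal/mol at ωB97X-D/def2-SVP and 14.6 kcal/mol at ωB97M-V/def2-TZVP. Each of these can also be read as a shift against the level of the geometries. On that reading, going from B3LYP-D3(BJ)/def2-SVP to B3LYP-D3(BJ)/def2-TZVP//B3LYP-D3(BJ)/def2-SVP, in electronic energy in the gas phase, raises the barrier, counted from the separated molecules, by 1.9 kcal/mol. In the same way, going from B3LYP-D3(BJ)/def2-SVP to M06-2X/6-31G(d)//B3LYP-D3(BJ)/def2-SVP, in electronic energy in the gas phase, raises the barrier, counted from the separated molecules, by 4.5 kcal/mol. Alongside it, going from B3LYP-D3(BJ)/def2-SVP to ωB97X-D/def2-SVP//B3LYP-D3(BJ)/def2-SVP, in electronic energy in the gas phase, raises the barrier, counted from the separated molecules, by 4.0 kcal/mol.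

Then comes the medium. For the first solvent, going from the gas phase to a conductor-like polarizable continuum model of acetonitrile at B3LYP-D3(BJ)/def2-SVP, in electronic energy, raises the barrier, counted from the separated molecules, by 1.8 kcal/mol. With the second model of that solvent, going from the gas phase to the SMD (solvation model based on density) continuum model of acetonitrile at B3LYP-D3(BJ)/def2-SVP, in electronic energy, raises the barrier, counted from the separated molecules, by 2.1 kcal/mol. For the other solvent, going from the gas phase to a conductor-like polarizable continuum model of toluene at B3LYP-D3(BJ)/def2-SVP, in electronic energy, moves the barrier, counted from the separated molecules, by 1.0 kcal/mol, which counts as about the same. In the second model, going from the gas phase to the SMD (solvation model based on density) continuum model of toluene at B3LYP-D3(BJ)/def2-SVP, in electronic energy, raises the barrier, counted from the separated molecules, by 2.1 kcal/mol.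

Past the saddle point, the path runs on to the product ring. The step has a reaction energy of -73.1 kcal/mol in electronic energy between the minima at the two ends of the path at B3LYP-D3(BJ)/def2-SVP in the gas phase. The step has a reaction energy of -82.5 kcal/mol in electronic energy between the minima at the two ends of the path at ωB97M-V/def2-TZVP//B3LYP-D3(BJ)/def2-SVP in the gas phase.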